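`C[C:7](O)([CH:6]=O)[NH2:5]`

Four atoms make up the ring in which the bonds change: N5, H5, C6 and C7. Start with what the drawing settles. C7 carries N5, C6, a methyl group and one further group, and H5 sits on N5. In the step, H5 passes from N5 to C6. C6-H5 forms, N5-H5 breaks, C7-C6 breaks, and C7-N5 rises to a double bond. The fragment that leaves holds C6, its oxygen and H5.

Two reactants are compared. In the hydroxy member, `C[C:7]([NH2:5])(O)[CH:6]=O`, the further group on C7 is a hydroxy group, and the step gives `[H]/N=C(/C)O` and `C=O`. In the amino member, `CC(N)(N)C=O`, it is an amino group, and the step gives `[H]/N=C(/C)N` and the same fragment. The change therefore stands directly on a ring atom, one that loses a bond.

What has to be known? What does the group on C7 do to the barrier? What does each transition state look like at C7 and around H5? Where does each path end?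

The barrier needs an energy scale, and energies are given in electronic energy at ωB97M-V/def2-TZVP//B3LYP-D3(BJ)/def2-SVP in the gas phase, unless something else is named, and a barrier is counted from the minimum at the reactant end of the path. On that scale, going from the amino member to the hydroxy member lowers the barrier in electronic energy above the minimum at the reactant end of the path at ωB97M-V/def2-TZVP//B3LYP-D3(BJ)/def2-SVP in the gas phase by 1.2 kcal/mol, from 84.7 kcal/mol to 83.5 kcal/mol.

That figure says nothing yet about how the atoms stand at the top, and a careful reader asks for a measure of each bond's progress. Here bond orders are Wiberg bond orders in the IAO basis and charges are IAO charges, at B3LYP-D3(BJ)/def2-SVP.

The bond to question is the one that C7 gives up, C7-C6, set against each of the two bonds at H5. Take the hydroxy member: C6-H5 is further along than C7-C6 at the transition state of the hydroxy member, and at the transition state of the hydroxy member, N5-H5 is further along than C7-C6. Then the amino member: C6-H5 is further along than C7-C6 at the transition state of the amino member, and at the transition state of the amino member, C7-C6 is less advanced than N5-H5.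

Do the two members part company in the size of these shares, or in the charges around H5? The two members are about the same in the share of its change in bond order that C6-H5 has made, the share of its change in bond order that N5-H5 has made, the share of its change in bond order that C7-C6 has made, the charge on H5, the charge on N5 and the charge on C6, all at the transition state.

That leaves the atom that bears the group. What charge does C7 carry at the saddle point? The charge on C7 at the transition state of the hydroxy member, 0.29 e, is more positive than that at the transition state of the amino member, 0.19 e.

Where on the path does the saddle point stand? The transition state is central in both members.

And the far end of the path? The reaction energy in electronic energy between the minima at the two ends of the path at ωB97M-V/def2-TZVP//B3LYP-D3(BJ)/def2-SVP in the gas phase for the amino member, 10.9 kcal/mol, and that for the hydroxy member, 10.2 kcal/mol, are about the same.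

One check remains for a sceptic: what does the method used for the geometries give for these same two paths? The amino member has a barrier of 79.6 kcal/mol in electronic energy above the minimum at the reactant end of the path at B3LYP-D3(BJ)/def2-SVP in the gas phase for the amino member. The hydroxy member comes to a barrier of 79.0 kcal/mol in electronic energy above the minimum at the reactant end of the path at B3LYP-D3(BJ)/def2-SVP in the gas phase for the hydroxy member.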